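A: On seeing `COC(=O)[C:9]1=[C:5](C2OCCO2)[O:3][C:7](=[O:4])[C:10]1=[O:2]>>COC(=O)[C:9]([C:5](C1OCCO1)=[O:3])=[C:10]=[O:2].[C-:7]#[O+:4]`, the forecaster reasoned that the two ring bonds at C7 should give way in a single unsymmetrical event.

B: Read the drawing for me before we go on. Which atoms sit in that ring?

A: Five of them: C9, C5, O3, C7 and C10. C7 carries O4 and C10 carries O2, each as a carbonyl oxygen. The ester group stands on C9, and C5 carries a second ring with two oxygens. O3-C7 and C7-C10 break, so C7 leaves with O4 as carbon monoxide, with C7-O4 rising to a triple bond. In the remaining chain, C9-C5 drops to a single bond, O3-C5 rises to a double bond, and C10-C9 rises to a double bond. O3 thus ends as a ketone oxygen on C5, and C10 ends as the central carbon of the ketene, joined to C9 and O2.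

A: As drawn, from left to right, this step is a loss of carbon monoxide from a furan-2,3-dione to an alpha-oxoketene.

B: Which of the two bonds was meant to stretch further?

A: The forecaster reasoned that C7-C10 should stretch furthest as the weaker single bond between two carbonyl carbons. It expected O3-C7 to stay shorter because the lone pair on O3 would lend that bond partial double-bond character.

B: And the height of the climb?

A: The forecaster inferred a barrier from the moderate heating it pictured for this step.

B: Where on the path should the saddle point lie?

A: The forecaster concluded that the transition state should lie in the middle of the path, with both bonds partly broken and the ketene partly formed.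

B: Now the calculation. What is the shape of the path?

A: The path runs in one stage.

B: Take O3-C7 on its own.

A: The ring starts with O3-C7 at 1.40 Å at the reactant end of the path. Next comes O3-C7 at 2.08 Å at the transition state. The forecast of 1.75 Å for O3-C7 came out 0.33 Å too short.

B: And the carbon-carbon bond at C7?

A: Here the calculation has C7-C10 at 1.56 Å at the reactant end of the path. Then comes C7-C10 at 2.12 Å at the transition state. The forecast of 2.05 Å for C7-C10 came out 0.07 Å too short, which counts as a hit. But the guess that C7-C10 would stretch furthest does not hold: O3-C7 lengthens more, though it stays slightly shorter.

B: On to the bond orders. What stands at these two bonds?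

A: The bond orders are of Wiberg's kind, in the IAO basis and the charges are IAO charges, at B3LYP-D3(BJ)/def2-SVP. At C7 the calculation has O3-C7 with a bond order of 0.23 at the transition state and C7-C10 with a bond order of 0.33. Elsewhere in the ring stand O3-C5 with a bond order of 1.64, C9-C5 with a bond order of 1.15 and C10-C9 with a bond order of 1.37. The two carbonyl groups carry C7-O4 with a bond order of 2.40 and C10-O2 with a bond order of 2.02.

B: How far does that take each breaking bond?

A: O3-C7 has covered 77% of the way to its product bond order, and C7-C10 has covered 62% of the way to its product bond order. On average the two breaking bonds stand at 69% of their change in bond order, with a synchronicity of 0.90 at the transition state.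

B: Where does that place the saddle point?

A: The blind forecast that the transition state would be central does not hold: the saddle point is late.

B: What of the charges on the two carbons of the breaking carbon-carbon bond?

A: The calculation sets C7 with a charge of 0.47 e at the reactant end of the path beside C7 with a charge of 0.26 e at the transition state. Likewise, C10 with a charge of 0.30 e at the reactant end of the path stands beside C10 with a charge of 0.45 e at the transition state.

B: Now the energy balance of the step.

A: What follows is free energy (low modes after Grimme, 1 atm) at ωB97M-V/def2-TZVP on geometries from B3LYP-D3(BJ)/def2-SVP in the gas phase wherever nothing else is named, with each barrier counted from the reactant at its lowest located minimum. The step comes with a reaction energy of -4.5 kcal/mol in free energy (low modes after Grimme, 1 atm) between the separate, relaxed molecules of the two sides at ωB97M-V/def2-TZVP//B3LYP-D3(BJ)/def2-SVP in the gas phase.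

B: How does a continuum medium move the barrier?

A: Going from the gas phase to the SMD (solvation model based on density) continuum model of acetonitrile at B3LYP-D3(BJ)/def2-SVP, in electronic energy, raises the barrier, counted from the reactant at its lowest located minimum, by 3.8 kcal/mol. Next, going from the gas phase to the SMD (solvation model based on density) continuum model of toluene at B3LYP-D3(BJ)/def2-SVP, in electronic energy, raises the barrier, counted from the reactant at its lowest located minimum, by 2.5 kcal/mol.

B: And the barrier itself, level by level?

A: The barrier in free energy (low modes after Grimme, 1 atm) above the reactant at its lowest located minimum in the gas phase, always with the saddle point and the minima on both sides as optimised at B3LYP-D3(BJ)/def2-SVP, comes to 23.9 kcal/mol at B3LYP-D3(BJ)/def2-SVP, 20.9 kcal/mol at B3LYP-D3(BJ)/def2-TZVP, 30.4 kcal/mol at PBE0-D3(BJ)/def2-SVP, 28.2 kcal/mol at PBE0-D3(BJ)/def2-TZVP and 23.6 kcal/mol at ωB97M-V/def2-TZVP. The blind forecast of 31.0 kcal/mol for the barrier in free energy (low modes after Grimme, 1 atm) above the reactant at its lowest located minimum at ωB97M-V/def2-TZVP//B3LYP-D3(BJ)/def2-SVP in the gas phase came out 7.4 kcal/mol too high.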